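`CCC[C@H:6]([CH3:4])[O:7][C:8](C)=[O:5]>>CCC[CH:6]=[CH2:4].C[C:8](=[O:7])[OH:5]`

`CN(C)C(=O)[C@H:6]([O:7][C:8](C)=[O:5])[CH3:4]>>C[C:8]([OH:5])=[O:7].CN(C)C(=O)[CH:6]=[CH2:4]`

As drawn, from left to right, either reaction is an ester pyrolysis (syn elimination of an acid from a carboxylic or carbonic ester).

The single change between the two structures is the group on O7: a 2-pentyl group in the 2-pentyl member, a 1-(dimethylcarbamoyl)ethyl group in the 1-(dimethylcarbamoyl)ethyl member. Each molecule is an acetate ester, with O7 linking the carbonyl carbon C8 to the secondary carbon C6; C8 bears the carbonyl oxygen O5 and a methyl group. C6 carries one hydrogen and the methyl carbon C4, and one hydrogen of C4 is H4. The two members part at the remaining substituent of C6, an atom that loses a bond: a propyl chain in the 2-pentyl member, a dimethylamide group attached through its own carbonyl carbon in the 1-(dimethylcarbamoyl)ethyl member. In both reactions H4-O5 forms, while H4-C4 and C6-O7 break, and the reacting atoms O5, C8, O7, C6, C4 and H4 form a ring of six atoms at the transition state. C4-C6 rises to a double bond, O7-C8 rises to a double bond and C8-O5 drops to a single bond. Acetic acid is a product of both; the other product is the terminal alkene pentene in the 2-pentyl member and the dimethylamide of acrylic acid in the 1-(dimethylcarbamoyl)ethyl member.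

The numbers compared are electronic energies in the gas phase; a barrier means, for both members, the height above the reactant at its lowest located minimum; one set of geometries, from B3LYP-D3(BJ)/def2-SVP, serves both levels; at 1.0 kcal/mol or less a gap counts as too close to call. For the 2-pentyl member the barrier at M06-2X/def2-TZVP is 52.1 kcal/mol, for the 1-(dimethylcarbamoyl)ethyl member it is 54.2 kcal/mol: the two lie 2.1 kcal/mol apart, and the 2-pentyl member has the lower barrier. The 2-pentyl member comes to a barrier of 49.9 kcal/mol at ωB97M-V/def2-TZVP, the 1-(dimethylcarbamoyl)ethyl member to one of 52.1 kcal/mol: the 2-pentyl member has the lower one, by 2.2 kcal/mol. Going from M06-2X/def2-TZVP to ωB97M-V/def2-TZVP, the barrier of the 2-pentyl member moves by -2.2 kcal/mol, that of the 1-(dimethylcarbamoyl)ethyl member by -2.1 kcal/mol; the gap, the 1-(dimethylcarbamoyl)ethyl member's barrier less the 2-pentyl member's, goes from +2.1 kcal/mol to +2.2 kcal/mol: a move of 0.1 kcal/mol. For the 154 pairs counted in this class, which 164 reactions make up, the median size of a barrier's move is 2.5 kcal/mol, that of a gap's move 0.3 kcal/mol; 0.8 kcal/mol or less holds for eight of ten gaps; where the gap is called at M06-2X/def2-TZVP, in 100 pairs, the order holds at ωB97M-V/def2-TZVP in 98, turns in none and is too close to call in 2; this pair is one of those counted. When a further pair of the class is taken up, the gap at M06-2X/def2-TZVP carries over to ωB97M-V/def2-TZVP as it is, within 0.8 kcal/mol in eight cases of ten; a barrier by itself moves by 2.5 kcal/mol in the median, at least twice as far as a gap (0.3 kcal/mol); none of these numbers says how accurate either level is. This pair's own move of the gap, 0.1 kcal/mol, lies within the 0.8 kcal/mol of eight in ten; the order of the two holds, with the 2-pentyl member the lower at M06-2X/def2-TZVP as at ωB97M-V/def2-TZVP.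

How often such an estimate holds was counted on some computed cases of the class; for further cases it may hold less often.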